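Take the bonds that have to be made and broken in `C[O:3][C:8][CH2:4]OC(F)(F)F>>C[O:3]/[CH:8]=[CH:4]\OC(F)(F)F`: H4-C8 forms and H4-C4 breaks. The step drawn here, read from left to right, is a 1,2-shift of hydrogen in a singlet carbene. Look at what you start with. C8 carries no hydrogen and has two neighbours, O3 and C4. C4 carries H4, a second hydrogen and the oxygen of the trifluoromethoxy group. As H4 crosses over, C4-C8 rises to a double bond. So what does the step cost? How high is the barrier, and is that one number or several? Which kind of energy do you quote, and from which method?

We need a convention before any value: unless something else is named, barriers are counted from the reactant at its lowest located minimum and given in electronic energy, in the gas phase, at ωB97M-V/def2-TZVP//B3LYP-D3(BJ)/def2-SVP. On that footing, the calculation puts the step at a 19.8 kcal/mol barrier in electronic energy above the reactant at its lowest located minimum at ωB97M-V/def2-TZVP//B3LYP-D3(BJ)/def2-SVP in the gas phase.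

Now walk through the kinds of energy. Zero-point energy is the vibrational energy that a molecule keeps even in its lowest vibrational state. With that term included, you read a 17.6 kcal/mol barrier in electronic energy with zero-point energy above the reactant at its lowest located minimum at ωB97M-V/def2-TZVP//B3LYP-D3(BJ)/def2-SVP in the gas phase. Seen as a shift, going from electronic energy to electronic energy with zero-point energy at B3LYP-D3(BJ)/def2-SVP in the gas phase lowers the barrier, counted from the reactant at its lowest located minimum, by 2.2 kcal/mol.

What about enthalpy? Here the step shows a 17.4 kcal/mol barrier in enthalpy above the reactant at its lowest located minimum at ωB97M-V/def2-TZVP//B3LYP-D3(BJ)/def2-SVP in the gas phase. As a shift, going from electronic energy to enthalpy at B3LYP-D3(BJ)/def2-SVP in the gas phase lowers the barrier, counted from the reactant at its lowest located minimum, by 2.4 kcal/mol.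

And free energy? The harmonic treatment gives an 18.1 kcal/mol barrier in free energy (harmonic, 1 atm) above the reactant at its lowest located minimum at ωB97M-V/def2-TZVP//B3LYP-D3(BJ)/def2-SVP in the gas phase. Its shift is this: going from electronic energy to free energy (harmonic, 1 atm) at B3LYP-D3(BJ)/def2-SVP in the gas phase lowers the barrier, counted from the reactant at its lowest located minimum, by 1.7 kcal/mol. Change the standard state, and the step stands at an 18.1 kcal/mol barrier in free energy (harmonic, 1 M) above the reactant at its lowest located minimum at ωB97M-V/def2-TZVP//B3LYP-D3(BJ)/def2-SVP in the gas phase. Treat the low modes differently, and you find an 18.0 kcal/mol barrier in free energy (low modes after Grimme, 1 atm) above the reactant at its lowest located minimum at ωB97M-V/def2-TZVP//B3LYP-D3(BJ)/def2-SVP in the gas phase. Both changes at once bring you to an 18.0 kcal/mol barrier in free energy (low modes after Grimme, 1 M) above the reactant at its lowest located minimum at ωB97M-V/def2-TZVP//B3LYP-D3(BJ)/def2-SVP in the gas phase. The matching shift reads like this: going from electronic energy to free energy (low modes after Grimme, 1 M) at B3LYP-D3(BJ)/def2-SVP in the gas phase lowers the barrier, counted from the reactant at its lowest located minimum, by 1.8 kcal/mol.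

Next, keep the atoms exactly where they are and change the method alone. What happens? With the saddle point and the minima on both sides kept as optimised at B3LYP-D3(BJ)/def2-SVP, the barrier in electronic energy above the reactant at its lowest located minimum in the gas phase comes to 18.8 kcal/mol at B3LYP-D3(BJ)/def2-SVP, 20.8 kcal/mol at M06-2X/6-31G(d), 19.2 kcal/mol at M06-2X/def2-TZVP, 19.4 kcal/mol at ωB97X-D/def2-TZVP and 19.8 kcal/mol at ωB97M-V/def2-TZVP. How does each one compare with the method that made the geometries? Set against B3LYP-D3(BJ)/def2-SVP, M06-2X/6-31G(d)//B3LYP-D3(BJ)/def2-SVP raises the barrier, counted from the reactant at its lowest located minimum, by 2.0 kcal/mol; both barriers are in electronic energy in the gas phase. For the larger basis, set against B3LYP-D3(BJ)/def2-SVP, M06-2X/def2-TZVP//B3LYP-D3(BJ)/def2-SVP moves the barrier, counted from the reactant at its lowest located minimum, by 0.4 kcal/mol: the two values count as about the same; both barriers are in electronic energy in the gas phase. Then the last comparison: set against B3LYP-D3(BJ)/def2-SVP, ωB97X-D/def2-TZVP//B3LYP-D3(BJ)/def2-SVP moves the barrier, counted from the reactant at its lowest located minimum, by 0.6 kcal/mol: the two values count as about the same; both barriers are in electronic energy in the gas phase.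

Where does the step lead? It leads to `C[O:3]/[CH:8]=[CH:4]\OC(F)(F)F`, with C4 and C8 drawn joined by a double bond. The path ends with a reaction energy of -48.6 kcal/mol in electronic energy between the minima at the two ends of the path at B3LYP-D3(BJ)/def2-SVP in the gas phase. The same path shows a reaction energy of -45.1 kcal/mol in electronic energy between the minima at the two ends of the path at ωB97M-V/def2-TZVP//B3LYP-D3(BJ)/def2-SVP in the gas phase.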